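Here is what our forecaster had in front of it: the structures, the bonds that change, the level, the medium and the question. It had no energy, no length and no other number from the calculation. You start from the same place, so look at the step as drawn: `c1ccc([C:9]#[N+:7][CH2-:5])cc1.C/[CH:2]=[CH:1]\OC(F)(F)F>>C[C@H:2]1[C:9](c2ccccc2)=[N:7][CH2:5][C@H:1]1OC(F)(F)F`.

The step drawn here, read from left to right, is a 1,3-dipolar cycloaddition of a nitrile ylide to an alkene. Partner A is `[CH2-:5][N+:7]#[C:9]c1ccccc1`, which bears C5, N7 and C9, and partner B is `C/[CH:2]=[CH:1]\OC(F)(F)F`, which bears C1 and C2.

What can you read off the drawing? On partner A, N7 stands between the methylene carbon C5 and C9, and C9 carries the phenyl ring. On partner B, C1 carries the trifluoromethoxy group, C2 carries the methyl group, and a double bond joins the two. Two new bonds must form, C9-C2 and C5-C1. The product is a five-membered ring with a nitrogen in it.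

So what did the forecaster make of this? It reasoned that C5 should be the nucleophilic end of the dipole and C9 the electron-poor end with the largest coefficient in the empty orbital, but that polarity is probably mistaken, as the nucleophilic end of such a nitrile ylide is usually the nitrile carbon, C9. The forecaster argued that the oxygen on C1 would donate into the double bond, which would make C2 the nucleophilic site of the alkene. It concluded that the main orbital interaction should run from the filled alkene orbital at C2 to the empty orbital at C9. From that the forecaster expected C9-C2 to be the shorter forming bond at the transition state, with C5-C1 still long. The forecaster judged that such a transition state would be central. The forecaster thought that this dipole would prefer an electron-poor alkene. It reasoned that meeting an electron-rich alkene would show in the barrier, and it guessed a value above the complex of the two partners.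

Now turn to the calculation, and begin with the energy: here the level is ωB97M-V/def2-TZVP//B3LYP-D3(BJ)/def2-SVP in the gas phase, energies are told in free energy (harmonic, 1 atm) and a barrier is measured from the complex of the two partners, save where something else is named. Start with the separated molecules and the cost of reshaping them. The 11.3 kcal/mol of electronic energy to distort partner A, the 7.0 kcal/mol of electronic energy to distort partner B and the electronic interaction energy of -13.6 kcal/mol between them add up to the barrier of 4.7 kcal/mol in electronic energy above the separated molecules at B3LYP-D3(BJ)/def2-SVP in the gas phase. Of the two costs, the electronic distortion energy of partner B at B3LYP-D3(BJ)/def2-SVP in the gas phase, 7.0 kcal/mol, is smaller than that of partner A, 11.3 kcal/mol. The headline figure for the step is a 16.2 kcal/mol barrier in free energy (harmonic, 1 atm) above the complex of the two partners at ωB97M-V/def2-TZVP//B3LYP-D3(BJ)/def2-SVP in the gas phase. The blind forecast of 18.0 kcal/mol for the barrier in free energy (harmonic, 1 atm) above the complex of the two partners at ωB97M-V/def2-TZVP//B3LYP-D3(BJ)/def2-SVP in the gas phase proved 1.8 kcal/mol too high, which counts as a hit. Behind the saddle point the calculation has a reaction energy that comes to -63.2 kcal/mol in free energy (harmonic, 1 atm) between the minima at the two ends of the path at ωB97M-V/def2-TZVP//B3LYP-D3(BJ)/def2-SVP in the gas phase.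

Next, the geometry. The saddle point has a single imaginary frequency of 349i cm-1, and the path has a single stage. Where do the forming bonds stand there? Take the bond to the phenyl-bearing carbon, where the optimised structure has C9-C2 measuring 2.39 Å at the transition state. The forecast of 2.20 Å for C9-C2 proved 0.19 Å too short. Now take the bond at the methylene carbon, where you find C5-C1 measuring 2.46 Å. The forecast of 2.75 Å for C5-C1 proved 0.29 Å too long. How is the motion shared out across the saddle point? Of the stretching of the two forming bonds in the imaginary mode, C5-C1 makes up 69%.

Now for orbitals and charge. On the orbitals, the gap from the HOMO of partner A to the LUMO of partner B at B3LYP-D3(BJ)/def2-SVP, 5.6 eV, and the gap from the HOMO of partner B to the LUMO of partner A at B3LYP-D3(BJ)/def2-SVP, 5.5 eV, are about the same. For what comes next, bond orders are Wiberg bond orders in the IAO basis and charges are IAO charges, at B3LYP-D3(BJ)/def2-SVP. How much charge has passed between the partners? Partner A has given up 0.13 e of charge at the transition state, and partner B has taken up 0.13 e of charge at the transition state. By this measure, the forecast that the main interaction would run from the alkene to the dipole does not hold.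

How far have the bonds come by this point? The bond order of C9-C2 at the transition state, 0.25, and that of C5-C1, 0.24, are about the same. Alongside them the structure has C2-C1 with a bond order of 1.64 at the transition state and C5-N7 with a bond order of 1.46. In terms of progress, the two forming bonds have made 25% of their change in bond order on average. As to the look of the transition state, the blind forecast that the transition state would be central does not hold: the transition state is early.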